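Student: How high is the barrier when these two molecules close a ring, and what does the transition state look like?

On seeing the structures, the forecaster thought of a cycloaddition in which both new bonds would be made in a single step. Let me set out the drawn structures and then take you through that reasoning before any number comes in.

The whole change is `C=C[C:8]#[N+:2][O-:4].CO/[CH:9]=[CH:6]/C=O>>C=C[C:8]1=[N:2][O:4][C@H:6](C=O)[C@H:9]1OC`. To fix the names, partner A is `C=C[C:8]#[N+:2][O-:4]`, which bears N2, O4 and C8, and partner B is `CO/[CH:9]=[CH:6]/C=O`, which bears C6 and C9. In the drawing, C8 sits between a vinyl group and N2, and O4 carries the formal negative charge next to the positively charged N2. In the other molecule C9 bears the methoxy group and C6 bears the formyl group. C8-C9 forms and O4-C6 forms, and the product `C=C[C:8]1=[N:2][O:4][C@H:6](C=O)[C@H:9]1OC` holds a ring of five atoms as drawn. The triple bond C8-N2 drops to a double bond, and the double bond C9-C6 drops to a single bond.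

Now the reasoning from the structures alone. The forecaster reasoned that no bond is given up entirely while two new ones are made, so that the step should release a good deal of energy. From that it inferred that the transition state should lie on the reactant side of the path. The forecaster pictured the alkene as pushed by the methoxy group and pulled by the formyl group, so that C6 would be the negative end and C9 the positive one. It thought of C8 as the electrophilic end of the other molecule and of O4 as its nucleophilic end. The forecaster judged that the pairing asked about would then be the mismatched one, so that the barrier should be pushed up somewhat. The vinyl group on C8 was expected to take a little of that back, and the s-cis arrangement of the formyl group against the C9-C6 double bond was expected to help as well. With weak polarisation the two new bonds should differ in length only moderately, the forecaster argued. The carbon-carbon contact was expected to be the shorter of the two, and both were expected to stay long.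

Next, the computed saddle point. The reacting atoms form a ring of five atoms there, with the formyl group s-cis to the C9-C6 double bond, and the structure has a single imaginary frequency of 476i cm-1. Begin with the carbon-carbon contact: the optimised geometry has C8-C9 at 2.04 Å at the transition state. On this distance, the forecast of 2.22 Å for C8-C9 was 0.18 Å too long. For reference, the path ends with C8-C9 at 1.52 Å at the product end of the path. Turning to the carbon-oxygen contact, the same geometry shows O4-C6 at 2.33 Å at the transition state. The forecast of 2.40 Å for O4-C6 was 0.07 Å too long, which counts as a hit. That bond settles to O4-C6 at 1.44 Å at the product end of the path.

Lengths say where the atoms stand; how far the bonding itself has come is a separate question. A word on definitions: the charges are IAO charges and the bond orders are of Wiberg's kind, in the IAO basis, at B3LYP-D3(BJ)/def2-SVP. By that count, C8-C9 stands at 41% of its change in bond order at the transition state, and O4-C6 stands at 23% of its change in bond order. The motion along the imaginary mode can be split between the two contacts too: of the stretching of the two forming bonds in the imaginary mode, C8-C9 makes up 77%. For the pair as a whole, on average the two forming bonds stand at 32% of their change in bond order at the transition state. As to the place of the saddle point on the path, the blind forecast that the transition state would be early holds: this is an early transition state.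

That leaves your question about the height. The convention comes before the numbers: what follows is electronic energy at PBE0-D3(BJ)/def2-TZVP on geometries from B3LYP-D3(BJ)/def2-SVP in the gas phase wherever nothing else is named, with each barrier counted from the separated molecules. The energy of the step as a whole comes out as a -33.6 kcal/mol reaction energy in electronic energy between the separate, relaxed molecules of the two sides at PBE0-D3(BJ)/def2-TZVP//B3LYP-D3(BJ)/def2-SVP in the gas phase. The climb can be taken apart at the level of the geometry, where the 22.9 kcal/mol of electronic energy to distort partner A, the 8.9 kcal/mol of electronic energy to distort partner B and the electronic interaction energy of -20.3 kcal/mol between them add up to the barrier of 11.5 kcal/mol in electronic energy above the separated molecules at B3LYP-D3(BJ)/def2-SVP in the gas phase. With the larger basis set the calculation arrives at a 15.4 kcal/mol barrier in electronic energy above the separated molecules at PBE0-D3(BJ)/def2-TZVP//B3LYP-D3(BJ)/def2-SVP in the gas phase. Regarding that height, the blind forecast of 13.0 kcal/mol for the barrier in electronic energy above the separated molecules at PBE0-D3(BJ)/def2-TZVP//B3LYP-D3(BJ)/def2-SVP in the gas phase was 2.4 kcal/mol too low.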